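Start with what is drawn. The reactant `C=C1[C:5](C)=[NH+:1][CH2:2][C@H:9]1[O-:4]` is a five-membered ring that carries two formal charges: a plus on the protonated nitrogen N1 and a minus on the oxygen O4. N1 is doubly bonded to C5, which bears a methyl group, and singly bonded to the methylene carbon C2. C2 in turn is joined to C9, the carbon that holds O4. An exocyclic methylene group sits on the ring carbon between C5 and C9.

The product `[H]/[N:1]=[C:5](\C)C(=C)[CH:9]1[O:4][CH2:2]1` has no formal charges. The five-membered ring is gone, and a three-membered ring of C9, O4 and C2 stands in its place, attached to a chain that ends in a neutral imine at C5 and N1. Reading one drawing against the other, C2-O4 forms and C2-N1 breaks. The oxygen takes hold of the neighbouring methylene carbon, and the nitrogen lets go of it.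

How high is the climb for such an exchange at C2? What do related reactions give?

The members of the class share this much: C2-O4 forms, C2-N1 breaks, and C5-N1 and C9-O4 change their bond order, from one reactant molecule, in the RGD1 data set, computed anew at B3LYP-D3(BJ)/def2-SVP. Nothing else is shared by rule. The numbers of the class are counted over the 47 reactions of this class from the RGD1 data set that we have computed anew, each with a path of our own that joins its two ends.

An energy is now wanted, and the convention comes with it: unless something else is named, an energy here is an electronic energy at ωB97M-V/def2-TZVP on geometries from B3LYP-D3(BJ)/def2-SVP in the gas phase, and a barrier is counted from the minimum at the reactant end of the path.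

How close does such a card come to its own entries? Tested on itself, it shows a mean absolute error of 8.0 kcal/mol for the card's own estimate of the barrier in electronic energy (the median of the other members), each member left out in turn. That is the width to keep in mind when reading what comes next.

The anchor is a median barrier of the class of 27.2 kcal/mol in electronic energy above the minimum at the reactant end of the path. It is a median, and it is not this reaction's barrier.

Now to the molecule at hand: the class card's estimate of 27.5 kcal/mol for the barrier in electronic energy above the minimum at the reactant end of the path at ωB97M-V/def2-TZVP//B3LYP-D3(BJ)/def2-SVP in the gas phase, made without this reaction, came out 4.4 kcal/mol too high.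

This reaction's own path has a barrier of 23.1 kcal/mol in electronic energy above the minimum at the reactant end of the path at ωB97M-V/def2-TZVP//B3LYP-D3(BJ)/def2-SVP in the gas phase. Going through to the neutral product comes with a reaction energy of -21.2 kcal/mol in electronic energy between the minima at the two ends of the path at ωB97M-V/def2-TZVP//B3LYP-D3(BJ)/def2-SVP in the gas phase.

What does the saddle point look like, and how do the two bonds at C2 stand there? The card is asked once again. For the bond to oxygen it holds a median C2-O4 length of 1.71 Å at the transition states of the class and a 10th-percentile C2-O4 length of 1.65 Å. For the bond to nitrogen it holds a median C2-N1 length of 1.59 Å, with a 10th-percentile C2-N1 length of 1.53 Å and a 90th-percentile C2-N1 length of 1.99 Å.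

Applied to this reaction, the class card's estimate of 1.71 Å for C2-O4 at the transition state, made without this reaction, came out 0.35 Å too short. Likewise, the class card's estimate of 1.59 Å for C2-N1 at the transition state, made without this reaction, came out 0.39 Å too short. The optimised saddle point itself has C2-O4 at 2.06 Å and C2-N1 at 1.98 Å at the transition state.

Which of the two bonds has come further at that point? A word on the yardstick: by bond order is meant the Wiberg bond order in the IAO basis, at B3LYP-D3(BJ)/def2-SVP. On that yardstick, C2-N1 is further along than C2-O4 at the transition state. As for where the saddle point lies along the path, this is a central transition state.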